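Which bonds have to be made and broken in `C[CH:3]=[N+:5]=[N-:1].COC(=O)[C:8]1=[CH:6]C(=O)C=CC1=O>>COC(=O)[C@@:8]12C(=O)C=CC(=O)[C@@H:6]1[C@H:3](C)[N:5]=[N:1]2`, and how high is its barrier?

The step drawn here, read from left to right, is a 1,3-dipolar cycloaddition of a diazo compound to an alkene.

Two bonds have to be made: C3-C6 and N1-C8. As drawn, none has to be broken outright. C3-N5 drops to a single bond, and C6-C8 drops to a single bond.

Now the two molecules. The diazo compound `C[CH:3]=[N+:5]=[N-:1]` has a reacting chain that runs C3, N5, N1. C3 bears a methyl group and one hydrogen and is double-bonded to N5. N5 carries the positive formal charge and N1 the negative one.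

The alkene `COC(=O)[C:8]1=[CH:6]C(=O)C=CC1=O` is a benzoquinone: a six-membered ring with two ketone carbonyl groups, separated on each side by two ring carbons. Each of those pairs of carbons is joined by a double bond. The pair that reacts is C6 and C8. C8 bears a methyl ester group, and C6 bears one hydrogen. Each of the two is also bonded to one of the ring carbonyl carbons. The other ring double bond carries hydrogens alone and takes no part in the step.

The pairing as drawn puts the carbon end of the diazo compound on the hydrogen-bearing ring carbon, and its terminal nitrogen on the ester-bearing ring carbon. The product has a new ring of five atoms, C3, C6, C8, N1 and N5, fused to the six-membered ring along C6-C8. In it, N1 and N5 carry no formal charge and are joined by a double bond. C8 now has four bonds to other heavy atoms and no hydrogen, C6 keeps its hydrogen, and C3 keeps its methyl group and hydrogen. All three carbons are drawn with a defined configuration.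

Gas phase, electronic energies, barriers from the complex of the two partners; the geometries come from B3LYP-D3(BJ)/def2-SVP. At B3LYP-D3(BJ)/def2-SVP the saddle point lies 5.1 kcal/mol below the separated molecules and above the complex to which they first bind, 12.0 kcal/mol below them: the barriers here count from that complex. The depth of the complex is no sharp number here: in a double-zeta basis close partners borrow each other's basis functions, and that lowers both the complex and the transition state by a few kcal/mol against the separated molecules. 6.9 kcal/mol at B3LYP-D3(BJ)/def2-SVP, 6.4 kcal/mol at ωB97M-V/def2-TZVP: this step's barrier moves by -0.5 kcal/mol between the two. Its class, 674 steps computed alike, has a median of +2.0 kcal/mol for that change, with eight of ten from +1.0 kcal/mol to +3.0 kcal/mol: this step lies under the lower end of that span. Add the class's median to a barrier at B3LYP-D3(BJ)/def2-SVP: in eight of ten or more of these steps the sum lay within 1.0 kcal/mol of the barrier at ωB97M-V/def2-TZVP; on a next step of the class allow for as much. For this step the sum is 8.9 kcal/mol and the barrier at ωB97M-V/def2-TZVP 6.4 kcal/mol: 2.5 kcal/mol apart, outside the allowance; with nothing added the two barriers lie 0.5 kcal/mol apart; this step is one of the 674 steps counted.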